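Look at what sits on the reacting atoms in `CO[c:3]1nc[cH:5][n:4][n:1]1.Fc1cccc(C[C:2]#[CH:6])c1>>CO[c:3]1nc[cH:5][cH:6][c:2]1Cc1cccc(F)c1.[N:4]#[N:1]`. In the ring, C3 carries the methoxy group and is bonded to N1 and to a second ring nitrogen. C5 carries a hydrogen and is bonded to N4, and N1 and N4 are bonded to each other. What about the alkyne? C2 carries the methylene group that links it to the fluorinated benzene ring, and C6 carries a hydrogen.

Now put the two sides of the arrow next to each other. C3-C2 forms, and C5-C6 forms. C3-N1 breaks, and N4-C5 breaks. What becomes of the two nitrogens? N1 and N4 leave as dinitrogen, and you are left with a new ring in which C3 and C2 are neighbours, each still carrying its group. The saddle point and the minima on both sides of it were optimised at B3LYP-D3(BJ)/def2-SVP. The step drawn here, read from left to right, is a Diels-Alder reaction of a triazine or pyridazine with an alkyne in which dinitrogen leaves in the same kinetic step. From the saddle point the path followed at this level leads down to the aromatic ring and dinitrogen and passes the bicyclic adduct's geometry without stopping at a minimum.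

Every other level you meet here is a single point on those geometries. Throughout, the level is B3LYP-D3(BJ)/def2-SVP in the gas phase and the energies are given in electronic energy, unless something else is named; a barrier is counted from the complex of the two partners. So what does B3LYP/def2-SVP do to the barrier, and what does ωB97X-D/6-311+G(d,p) do? In the calculation, set against B3LYP-D3(BJ)/def2-SVP, B3LYP/def2-SVP//B3LYP-D3(BJ)/def2-SVP raises the barrier, counted from the complex of the two partners, by 3.5 kcal/mol, both in electronic energy in the gas phase. The second single point finds that, set against B3LYP-D3(BJ)/def2-SVP, ωB97X-D/6-311+G(d,p)//B3LYP-D3(BJ)/def2-SVP raises the barrier, counted from the complex of the two partners, by 3.8 kcal/mol, both in electronic energy in the gas phase. And the barriers themselves? As computed, with the saddle point and the minima on both sides kept as optimised at B3LYP-D3(BJ)/def2-SVP, the barrier in electronic energy above the complex of the two partners in the gas phase comes to 28.9 kcal/mol at B3LYP-D3(BJ)/def2-SVP, 32.4 kcal/mol at B3LYP/def2-SVP and 32.7 kcal/mol at ωB97X-D/6-311+G(d,p).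

What do you get for the whole step, from one end of the path to the other? The calculation gives a reaction energy of -93.4 kcal/mol between the minima at the two ends of the path, in electronic energy at B3LYP-D3(BJ)/def2-SVP in the gas phase. Next comes a reaction energy of -94.3 kcal/mol between the minima at the two ends of the path, in electronic energy at B3LYP/def2-SVP//B3LYP-D3(BJ)/def2-SVP in the gas phase. Last stands a reaction energy of -94.4 kcal/mol between the minima at the two ends of the path, in electronic energy at ωB97X-D/6-311+G(d,p)//B3LYP-D3(BJ)/def2-SVP in the gas phase.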